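Look at the reactant with me, `O[CH:8](O)[CH2:5][C:2]1=[N+:1]([CH2-:7])C1`. What sits on the reacting atoms? N1 is part of a three-membered ring, carries a positive formal charge and is drawn with a double bond to the ring carbon C2. Outside the ring N1 holds the methylene C7, which carries the negative formal charge. C2 holds the methylene C5, and C5 leads on to C8, the carbon with two hydroxyl groups.

Now the product, `O[CH:8](O)[CH2:7][N:1]1C[C:2]1=[CH2:5]`. Where has C8 gone? It is attached to C7, and its link to C5 is gone. Two events can be read off the drawings: C8-C7 forms and C8-C5 breaks. The carbon with its two hydroxyl groups moves from one methylene to the other. What is left at C5? A terminal methylene, and C2-C5 rises to a double bond while N1-C2 drops to a single bond. The formal charges on N1 and C7 have vanished, and the three-membered ring is still there.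

You now have the step. The saddle point and the minima on both sides of it were optimised at B3LYP-D3(BJ)/def2-SVP, and each further level is a single point on those structures. Two questions are open. How high is the barrier for this migration? What does the number become when another level is named beside it?

We need a convention before any energy: energies are given in electronic energy at B3LYP-D3(BJ)/def2-SVP in the gas phase, unless something else is named, and a barrier is counted from the minimum at the reactant end of the path. For the migration of C8 the optimisation level yields a barrier of 56.8 kcal/mol in electronic energy above the minimum at the reactant end of the path at B3LYP-D3(BJ)/def2-SVP in the gas phase. The two ends of the path are separated by a -26.5 kcal/mol reaction energy in electronic energy between the minima at the two ends of the path at B3LYP-D3(BJ)/def2-SVP in the gas phase.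

Next, take the level whose name lacks the dispersion term. Here you find a barrier of 58.2 kcal/mol in electronic energy above the minimum at the reactant end of the path at B3LYP/def2-SVP//B3LYP-D3(BJ)/def2-SVP in the gas phase. As for the shift, going from B3LYP-D3(BJ)/def2-SVP to B3LYP/def2-SVP//B3LYP-D3(BJ)/def2-SVP, in electronic energy in the gas phase, raises the barrier, counted from the minimum at the reactant end of the path, by 1.4 kcal/mol. The energy of the step is a -27.2 kcal/mol reaction energy in electronic energy between the minima at the two ends of the path at B3LYP/def2-SVP//B3LYP-D3(BJ)/def2-SVP in the gas phase.

What about the remaining level? The single points there give a barrier of 59.5 kcal/mol in electronic energy above the minimum at the reactant end of the path at M06-2X/def2-TZVP//B3LYP-D3(BJ)/def2-SVP in the gas phase, and the step comes with a -30.2 kcal/mol reaction energy in electronic energy between the minima at the two ends of the path at M06-2X/def2-TZVP//B3LYP-D3(BJ)/def2-SVP in the gas phase. Against the level of the geometries, going from B3LYP-D3(BJ)/def2-SVP to M06-2X/def2-TZVP//B3LYP-D3(BJ)/def2-SVP, in electronic energy in the gas phase, raises the barrier, counted from the minimum at the reactant end of the path, by 2.7 kcal/mol.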